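As drawn in `FC(F)[C:4]#[N+:1][N-:3]c1ccccc1.N#CC[N:9]=[CH2:6]>>N#CC[N:9]1[C:4](C(F)F)=[N:1][N:3](c2ccccc2)[CH2:6]1`, C4 of the first molecule carries a difluoromethyl group, N3 carries a phenyl ring and a formal negative charge, and N1 between them carries a formal positive charge. In the second molecule, N9 carries a cyanomethyl group and C6 is a bare methylene end. Two bonds form, C4-N9 and N3-C6. The product holds a ring of five atoms: C4, N1, N3, C6 and N9. C4-N1 goes from triple to double as drawn, and N9-C6 drops to a single bond. The step drawn here, read from left to right, is a 1,3-dipolar cycloaddition of a nitrile imine to an imine.

How high is the barrier of this step, and how does that figure depend on the kind of energy and on the point from which it is counted? Here the level is ωB97M-V/def2-TZVP//B3LYP-D3(BJ)/def2-SVP in the gas phase, energies are told in electronic energy and a barrier is measured from the separated molecules, save where something else is named. The calculation places the saddle point at a 4.0 kcal/mol barrier above the separated molecules, in electronic energy at ωB97M-V/def2-TZVP//B3LYP-D3(BJ)/def2-SVP in the gas phase. The first correction, the zero-point term, yields a 4.8 kcal/mol barrier above the separated molecules, in electronic energy with zero-point energy at ωB97M-V/def2-TZVP//B3LYP-D3(BJ)/def2-SVP in the gas phase. Next in line stands a 4.5 kcal/mol barrier above the separated molecules, in enthalpy at ωB97M-V/def2-TZVP//B3LYP-D3(BJ)/def2-SVP in the gas phase. The step then shows a 16.2 kcal/mol barrier above the separated molecules, in free energy (harmonic, 1 atm) at ωB97M-V/def2-TZVP//B3LYP-D3(BJ)/def2-SVP in the gas phase. The treatment of low modes after Grimme gives each vibration an entropy between that of a harmonic oscillator and that of a free rotor, closer to the rotor the softer the vibration, while zero-point energy and enthalpy stay harmonic. This treatment yields a 17.9 kcal/mol barrier above the separated molecules, in free energy (low modes after Grimme, 1 atm) at ωB97M-V/def2-TZVP//B3LYP-D3(BJ)/def2-SVP in the gas phase. The standard state is the last setting to vary. With the new standard state, the harmonic treatment yields a 14.3 kcal/mol barrier above the separated molecules, in free energy (harmonic, 1 M) at ωB97M-V/def2-TZVP//B3LYP-D3(BJ)/def2-SVP in the gas phase. The softened low modes then yield a 16.0 kcal/mol barrier above the separated molecules, in free energy (low modes after Grimme, 1 M) at ωB97M-V/def2-TZVP//B3LYP-D3(BJ)/def2-SVP in the gas phase.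

From where is the barrier counted? The two partners also form a complex at the reactant end of the path, and this minimum offers a second zero. Counting from it yields a 9.6 kcal/mol barrier above the complex of the two partners, in electronic energy at ωB97M-V/def2-TZVP//B3LYP-D3(BJ)/def2-SVP in the gas phase. The same zero also gives an 11.3 kcal/mol barrier above the complex of the two partners, in free energy (harmonic, 1 M) at ωB97M-V/def2-TZVP//B3LYP-D3(BJ)/def2-SVP in the gas phase. The two zeros stand apart as well: counted from the complex of the two partners the barrier in electronic energy at B3LYP-D3(BJ)/def2-SVP in the gas phase is 8.5 kcal/mol higher than counted from the separated molecules. The depth of the complex is no sharp number here: in a double-zeta basis close partners borrow each other's basis functions, and that lowers both the complex and the transition state by a few kcal/mol against the separated molecules.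

The path ends at the ring. The step shows a reaction energy of -52.8 kcal/mol between the minima at the two ends of the path, in electronic energy at B3LYP-D3(BJ)/def2-SVP in the gas phase. It has a reaction energy of -57.2 kcal/mol between the minima at the two ends of the path, in electronic energy at ωB97M-V/def2-TZVP//B3LYP-D3(BJ)/def2-SVP in the gas phase.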